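In `COC[C:4](C(=O)OC)=[O:1]` the carbonyl carbon C4 carries two groups: a methoxymethyl group and a methyl ester group, whose own carbonyl carbon stands directly next to C4. The doubly bonded oxygen on C4 is O1. In `[CH:3]#[N+:9][O-:6]` the chain runs C3, N9, O6: C3 bears one hydrogen and is triply bonded to N9, N9 has a formal positive charge, and O6 at the other end has a formal negative charge. The step as drawn is `[CH:3]#[N+:9][O-:6].COC[C:4](C(=O)OC)=[O:1]>>COC[C@:4]1(C(=O)OC)[O:6][N:9]=[CH:3][O:1]1`. C3-O1 and O6-C4 are the two new bonds, and O1-C4 drops to a single bond. The atoms C4, O6, N9, C3 and O1 then make up the five-membered ring of the product, in which C4 keeps both of its groups and C3-N9 is drawn as a double bond. The step drawn here, read from left to right, is a 1,3-dipolar cycloaddition of a nitrile oxide to a carbonyl group. The saddle point of this step has the reacting atoms in a ring of five atoms, and it is s-cis: the non-reacting carbonyl group on C4 has its oxygen on the same side of its bond to C4 as the double bond O1-C4.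

How high is the barrier of this step? From which point on the path is it counted? How far does the number move when the method of the energy calculation changes, or the surroundings of the molecules? For what comes next, the level is ωB97M-V/def2-TZVP//B3LYP-D3(BJ)/def2-SVP in the gas phase, the energies are given in electronic energy and a barrier is counted from the separated molecules, unless something else is named. The saddle point of the step carries a barrier that comes to 12.6 kcal/mol in electronic energy above the separated molecules at ωB97M-V/def2-TZVP//B3LYP-D3(BJ)/def2-SVP in the gas phase.

The separated molecules are one possible origin. The two partners also form a complex at the reactant end of the path, and this minimum is a starting point of its own. Taken from that minimum, the same saddle point carries a barrier that comes to 16.7 kcal/mol in electronic energy above the complex of the two partners at ωB97M-V/def2-TZVP//B3LYP-D3(BJ)/def2-SVP in the gas phase. How far apart do the two zeros lie for the method that produced the structures? Counted from the complex of the two partners the barrier in electronic energy at B3LYP-D3(BJ)/def2-SVP in the gas phase is 5.5 kcal/mol higher than counted from the separated molecules. The depth of the complex is no sharp number here: in a double-zeta basis close partners borrow each other's basis functions, and that lowers both the complex and the transition state by a few kcal/mol against the separated molecules.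

Which barrier does each method give once the structures are held fixed? Keeping the structures of the saddle point and of the minima on both sides as B3LYP-D3(BJ)/def2-SVP gave them, the barrier in electronic energy above the separated molecules in the gas phase is 9.7 kcal/mol at B3LYP-D3(BJ)/def2-SVP, 13.3 kcal/mol at B3LYP/6-31G(d), 14.2 kcal/mol at M06-2X/6-311+G(d,p), 15.8 kcal/mol at M06-2X/def2-TZVP and 12.6 kcal/mol at ωB97M-V/def2-TZVP. Three of these values can also be read as differences from the method that produced the structures. With B3LYP-D3(BJ)/def2-SVP as the reference, B3LYP/6-31G(d)//B3LYP-D3(BJ)/def2-SVP gives a barrier, counted from the separated molecules, that is 3.6 kcal/mol higher, in electronic energy in the gas phase. In the same way, with B3LYP-D3(BJ)/def2-SVP as the reference, M06-2X/6-311+G(d,p)//B3LYP-D3(BJ)/def2-SVP gives a barrier, counted from the separated molecules, that is 4.5 kcal/mol higher, in electronic energy in the gas phase, and with B3LYP-D3(BJ)/def2-SVP as the reference, M06-2X/def2-TZVP//B3LYP-D3(BJ)/def2-SVP gives a barrier, counted from the separated molecules, that is 6.1 kcal/mol higher, in electronic energy in the gas phase.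

The last variation concerns the medium around the molecules, and it is made with the method that produced the structures. At B3LYP-D3(BJ)/def2-SVP, in electronic energy, a conductor-like polarizable continuum model of acetonitrile in place of the gas phase raises the barrier, counted from the separated molecules, by 2.9 kcal/mol, and at B3LYP-D3(BJ)/def2-SVP, in electronic energy, the SMD (solvation model based on density) continuum model of acetonitrile in place of the gas phase raises the barrier, counted from the separated molecules, by 2.3 kcal/mol. For the second solvent, at B3LYP-D3(BJ)/def2-SVP, in electronic energy, a conductor-like polarizable continuum model of toluene in place of the gas phase raises the barrier, counted from the separated molecules, by 1.5 kcal/mol, and at B3LYP-D3(BJ)/def2-SVP, in electronic energy, the SMD (solvation model based on density) continuum model of toluene in place of the gas phase raises the barrier, counted from the separated molecules, by 1.5 kcal/mol.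

Where does the step lead once the two new bonds stand? The path shows a reaction energy of -36.4 kcal/mol in electronic energy between the minima at the two ends of the path at ωB97M-V/def2-TZVP//B3LYP-D3(BJ)/def2-SVP in the gas phase. The step has a reaction energy of -28.2 kcal/mol in electronic energy between the minima at the two ends of the path at B3LYP-D3(BJ)/def2-SVP in the gas phase.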